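`c1ccc([C:5]2=[CH:7][C:1](=[O:2])[C:4](=[O:9])[O:3]2)cc1>>c1ccc([C:5]([CH:7]=[C:1]=[O:2])=[O:3])cc1.[C-:4]#[O+:9]`

`CC(=O)N(C)[C:5]1=[CH:7][C:1](=[O:2])[C:4](=[O:9])[O:3]1>>CC(=O)N(C)[C:5]([CH:7]=[C:1]=[O:2])=[O:3].[C-:4]#[O+:9]`

As drawn, from left to right, either reaction is a loss of carbon monoxide from a furan-2,3-dione to an alpha-oxoketene.

The single change between the two structures is the group on C5. In the phenyl member, a carbon of the phenyl group is bonded to C5; in the acetyl(methyl)amino member, C5 is bonded to a nitrogen that also carries a methyl group and an acetyl group. Each reactant holds a five-membered ring of four carbons and one oxygen. Around the ring of either member, O3 is bonded to C5, C5 is double-bonded to C7, which carries a hydrogen, C7 is bonded to C1, C1 to C4, and C4 to O3. C1 bears O2 and C4 bears O9 as carbonyl oxygens. In both reactions two bonds break, O3-C4 and C4-C1, and no bond forms between atoms that were unconnected. C4 leaves with O9, and C4-O9 rises to the triple bond of carbon monoxide. In the open chain that remains, O3-C5 rises to a double bond, C7-C5 drops to a single bond and C1-C7 rises to a double bond, which gives the ketene end of the product. The changed group stands on C5, which is in neither broken bond and is next to O3, an end of O3-C4.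

All barriers here are electronic energies in the gas phase; each structure is the one optimised at B3LYP-D3(BJ)/def2-SVP, whatever the level of its energy; at 1.0 kcal/mol or less a gap counts as too close to call; either member's barrier starts from the reactant at its lowest located minimum.

For the phenyl member the barrier at B3LYP-D3(BJ)/def2-SVP is 28.5 kcal/mol, for the acetyl(methyl)amino member it is 23.6 kcal/mol; the acetyl(methyl)amino member's is the lower by 4.9 kcal/mol.

The phenyl member's barrier stands at 25.5 kcal/mol and the acetyl(methyl)amino member's at 20.6 kcal/mol at B3LYP-D3(BJ)/def2-TZVP; the gap is 4.9 kcal/mol, and the lower barrier is the acetyl(methyl)amino member's.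

The phenyl member's barrier moves by -3.0 kcal/mol from B3LYP-D3(BJ)/def2-SVP to B3LYP-D3(BJ)/def2-TZVP, the acetyl(methyl)amino member's by -3.0 kcal/mol; the gap, the acetyl(methyl)amino member's barrier less the phenyl member's, stays at -4.9 kcal/mol: unchanged to the tenth.

With 391 pairs of 284 reactions of this class counted, a single barrier moves by a median of 3.5 kcal/mol, the gap of a pair by a median of 0.2 kcal/mol, signs left aside; eight of ten gaps stay within 0.7 kcal/mol; of the 226 pairs whose gap is called at B3LYP-D3(BJ)/def2-SVP, the order at B3LYP-D3(BJ)/def2-TZVP is the same in 209, the reverse in none and too close to call in 17; the class's count takes in this pair too.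

Where a further pair of the class comes in, what the gap is at B3LYP-D3(BJ)/def2-SVP serves as the estimate at B3LYP-D3(BJ)/def2-TZVP, and eight of ten stay within 0.7 kcal/mol of that; against a gap's 0.2 kcal/mol, a barrier's own median move is 3.5 kcal/mol: twice as much or more; these numbers are on the change of level alone, not on how true either level is.

With 0.0 kcal/mol, the move of this pair's gap lies within the allowance of 0.7 kcal/mol; the acetyl(methyl)amino member has the lower barrier at B3LYP-D3(BJ)/def2-SVP and at B3LYP-D3(BJ)/def2-TZVP alike: the order holds.

How often such an estimate holds was counted on some computed cases of the class; for further cases it may hold less often.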